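The bonds to be made and broken stand in the drawn reaction `C[N:1]=[CH2:3].C[O:4][CH2:5]C>>C[N:1]([CH2:3][O:4]C)[CH2:5]C`: C5-N1 and O4-C3 are made, C5-O4 is broken, and C3-N1 drops to a single bond. A class here gathers steps in which the same bonds change; in this step a carbon-nitrogen bond forms, a carbon-oxygen bond forms, a carbon-oxygen bond breaks and a carbon-nitrogen double bond becomes a single bond; its fellow members are steps that start from two molecules, from a public data set, recomputed here. Membership goes by the changing bonds and by which of them share an atom, not by what else the molecules bear; the largest member has 10 non-hydrogen atoms. One partner is the imine `[CH2:3]=[N:1]C`. Its nitrogen, N1, bears a methyl group and is double-bonded to C3, a methylene end that carries two hydrogens. The other partner is the ether `C[CH2:5][O:4]C`. Its oxygen, O4, bears a methyl group on one side and an ethyl group on the other. C5 is the methylene carbon of that ethyl group, and it carries two hydrogens and a methyl group. At the saddle point, the reacting atoms N1, C3, O4 and C5 form a ring of four atoms. The product `C[CH2:5][N:1](C)[CH2:3][O:4]C` is an open-chain amine in which the ethyl group now sits on N1 through C5, and N1 bears three carbon substituents: methyl, ethyl and the C3 methylene. The methoxy unit of O4 now sits on C3, which bears N1, O4 and two hydrogens. On geometries from B3LYP-D3(BJ)/def2-SVP throughout: electronic energies in the gas phase, with barriers from the separated molecules. +5.9 kcal/mol: by so much this step's barrier moves from B3LYP-D3(BJ)/def2-SVP, 68.5 kcal/mol, to ωB97M-V/def2-TZVP, 74.4 kcal/mol. Eight of ten of the 70 steps of its class computed alike show a move between +2.3 kcal/mol and +7.9 kcal/mol, with a median of +4.3 kcal/mol: this step lies inside that span. The rule to carry over to a next step of this class computed alike: barrier at B3LYP-D3(BJ)/def2-SVP plus the class's median gives the barrier at ωB97M-V/def2-TZVP, within 3.6 kcal/mol for eight of ten or more of the steps counted. Taken as it is, this step's barrier at B3LYP-D3(BJ)/def2-SVP misses the one at ωB97M-V/def2-TZVP by 5.9 kcal/mol; adding the median gives 72.8 kcal/mol and leaves 1.6 kcal/mol: within the allowance. This step belongs to the 70 steps counted.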